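`C=N[CH:4]=[CH2:8].[OH:5][CH2:1][CH3:2]`

As drawn, the nitrogen of an imine sits directly on C4, the inner carbon of a vinyl group, and a methyl carbon, C2, sits on C1, the carbon that carries the hydroxyl oxygen O5: `C=N[CH:4]=[CH2:8].[OH:5][CH2:1][CH3:2]>>[O:5]=[CH2:1].C=N[CH:4]([CH3:8])[CH3:2]`. What changes in this step is this: a carbon-carbon bond forms, a carbon-hydrogen bond forms, a carbon-carbon bond breaks, a hydrogen-oxygen bond breaks, a carbon-oxygen single bond becomes a double bond and a carbon-carbon double bond becomes a single bond; the class of this step holds steps that start from two molecules, taken from a public data set and computed anew, that share one pattern of such changes with it. The sorting looks at the changing bonds and at which of them share an atom, at nothing beyond in the molecules; the members hold up to 10 non-hydrogen atoms.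

One molecule is `[CH2:8]=[CH:4]N=C`, a chain of a methylene carbon, the nitrogen, C4 and the terminal carbon C8, with a double bond on each end of the chain. C4 carries one hydrogen, and C8 carries two. The other molecule is ethanol, `[CH3:2][CH2:1][OH:5]`, with C2 as its methyl carbon, C1 as its methylene carbon and H5 as the hydroxyl hydrogen on O5. The O5-H5 bond breaks, and H5 ends up on the terminal carbon through the new bond H5-C8. C1-C2 breaks, and the methyl carbon C2 attaches to C4 through the new bond C2-C4. C1-O5 rises to a double bond, and C4-C8 drops to a single bond. At the saddle point the reacting atoms form a ring of six atoms. The products are formaldehyde, `C=O`, and `C=N[CH:4]([CH3:8])[CH3:2]`, in which C4 bears the nitrogen, one hydrogen and two methyl groups, C2 and C8.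

In this class two molecules meet at the saddle point; its barriers here are measured from the separated molecules, at B3LYP-D3(BJ)/def2-SVP, gas phase, on that level's own geometries and harmonic frequencies. No vibration is ever at rest; what all of them keep at absolute zero is the zero-point energy, and its change enters the barrier. This step's barrier goes from 75.1 kcal/mol in electronic energy to 73.0 kcal/mol with zero-point energy: by -2.1 kcal/mol. Four in five of 67 counted steps of the class show a correction from -3.3 kcal/mol to -1.3 kcal/mol, median -2.2 kcal/mol; this step's correction lies inside that range. To estimate a further step of this class, take 2.2 kcal/mol off its electronic barrier and expect to be within 1.1 kcal/mol, as for at least four in five counted steps. Applied here the rule yields 72.9 kcal/mol, the calculation 73.0 kcal/mol; that leaves 0.1 kcal/mol, which is inside the margin. This step's electronic barrier is better taken from ωB97M-V/def2-TZVP, which on the same geometries gives 85.9 kcal/mol.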